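Here is the step. `[RhH:5]<-1(<-[C-]#[O+])(<-[CH:3](=[CH2:2]1)C[C@H](Nc1ccc(Cl)c(c1)Cl)c1ccco1)(<-[C-:1]#[O+])<-[P](C(C)(C)C)(C(C)(C)C)C(C)(C)C>>[Rh:5](<-[C-]#[O+])([C@H:3]([CH3:2])C[C@@H](c1ccco1)Nc1cc(c(Cl)cc1)Cl)(<-[P](C(C)(C)C)(C(C)(C)C)C(C)(C)C)<-[C-:1]#[O+]` I start at the ring with the chlorines. Its nitrogen joins a carbon that also carries a furan ring. From that carbon a methylene leads me to C3, and C3 is doubly bonded to C2. Both alkene carbons sit on Rh5, and H5 sits there too. At the start Rh5 holds tri-tert-butylphosphine and two carbon monoxide ligands. C1 belongs to a carbon monoxide ligand. What happens here is an insertion of an alkene into a rhodium-hydrogen bond that gives the branched alkyl. As drawn, C2-H5 forms, and Rh5-H5 and Rh5-C2 break. The alkene starts turned across the bond from Rh5 to H5 and must line up on the way. The origin of both geometries and energies is OrbMol v2, a neural network potential. I set down the forecast first. Its author saw the drawing, the kind of step and a note on the starting form, and no number.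

The forecaster read the start as a crowded rhodium hydride with no open site, the alkene held side-on through C2 and C3, and judged that insertion gave up that hold and left an electron-poorer alkyl, paying back much of the gain from the new carbon-hydrogen bond. It reasoned that the carbon monoxide ligands pulled density from the metal, which made the hydride less eager to move and kept the alkene's hold modest. It saw a cost in turning the alkene until C2 lay in line with the rhodium-hydrogen bond, a motion that pushed it toward the bulky phosphine. It judged that C3 stayed on the metal as a secondary carbon, which congested the branched alkyl and raised both the saddle and the product. Against this it counted the relief from losing a coordination site, and a hydrogen on the new methyl leaning toward the vacant site. It settled on an almost thermoneutral step, slightly uphill, with a barrier of middling height. At the saddle it pictured H5 still firmly held by rhodium, stretched only a little past a normal hydride, with the bond from C2 to H5 still long, an early geometry.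

Now the calculation. OrbMol v2 approximates ωB97M-V/def2-TZVPD, and a small network taught at this level on similar steps corrected its electronic energies. One arrangement of the ligands was computed. Barriers count from the starting form, in gas-phase electronic energy. The path carries a barrier that comes to 15.5 kcal/mol. A single starting conformer stands behind the barrier. The guess for the barrier, 12.5 kcal/mol, was 3.0 kcal/mol too low. The second minimum sits 1.7 kcal/mol below the first, which leaves an activation barrier of 17.2 kcal/mol for the way back. For end minus start the forecast came to 2.0 kcal/mol, 3.7 kcal/mol too high.

I turn to the hydrogen. At the start Rh5-H5 is 1.54 Å, at the saddle point 1.62 Å. For Rh5-H5 in the transition state the guess was 1.63 Å, 0.01 Å too long. C2-H5 passes from 1.52 Å at the saddle to 1.09 Å at the end. For C2-H5 in the transition state the forecast came to 1.68 Å, 0.16 Å too long. I check the carbons next. At the transition state Rh5-C2 comes to 2.26 Å, and Rh5-C3 is 2.17 Å in the transition structure. At the start C3-C2 is 1.39 Å, at the transition state 1.43 Å, at the end 1.54 Å. Then I read the other contacts at the metal. Rh5-C1 is 1.92 Å at the start and 1.97 Å at the saddle point. The angle C3-Rh5-H5 is 75° in the transition structure. I end on the energy scale itself. Electronic energies include no zero-point energy, and a hydrogen moves in this step.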